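Student: How high is the barrier for splitting `C=C(N=O)C(=C)OC` into `CON=O` and `C=C=C=C`, and what does the transition state look like?

Tutor: Let us begin with somebody who saw only the structures. The forecaster pictured a fragmentation through four centres as its opening thought. The forecaster reasoned that the oxygen of the methoxy group would swing across to the nitroso nitrogen in a single motion. To the forecaster the overlap in such a small ring should be poor, and it reasoned that the products would pay back too little of what the broken bonds cost. The forecaster argued that the lone pairs on nitrogen and oxygen could steady the developing charges, so that the barrier should stay short of extreme. The forecaster inferred from the costly products that the transition state should come late on the path. It thought that the breaking carbon-oxygen bond would be strongly stretched there, and it thought that the new oxygen-nitrogen contact would already be drawn in.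

Now read the drawing for yourself: `C=[C:9]([N:5]=O)[C:1](=C)[O:6]C>>C[O:6][N:5]=O.C=[C:9]=[C:1]=C`. The methoxy oxygen O6 sits on C1, and the nitroso nitrogen N5 sits on the neighbouring carbon C9. Each of these two carbons also carries a terminal methylene group. To reach the products, C1-O6 breaks, C9-N5 breaks, and O6-N5 forms. The four reacting atoms O6, C1, C9 and N5 close a ring of four at the transition state.

We take the geometry of that ring bond by bond. For the new bond the calculation gives O6-N5 at 1.87 Å at the transition state, against O6-N5 at 1.41 Å at the product end of the path. On this length, the blind forecast of 1.85 Å for O6-N5 at the transition state came out 0.02 Å too short, which counts as a hit. The ether bond starts with C1-O6 at 1.35 Å at the reactant end of the path, and the calculation then gives C1-O6 at 2.11 Å at the transition state. On this length, the forecast of 1.95 Å for C1-O6 came out 0.16 Å too short. The third bond of the ring goes from C9-N5 at 1.47 Å at the reactant end of the path to C9-N5 at 2.03 Å at the transition state. The saddle point carries a single imaginary frequency of 445i cm-1, and of the stretching of the three forming and breaking bonds in the imaginary mode, C1-O6 makes up 60%.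

The next question is how far each bond has come. A word on terms: by bond order is meant the Wiberg bond order in the IAO basis, by charge the IAO charge, at B3LYP-D3(BJ)/def2-SVP. By that measure O6-N5 has covered 50% of the way to its product bond order at the transition state, and C1-O6 has covered 77% of the way to its product bond order. For the carbon-nitrogen bond, C9-N5 has covered 64% of the way to its product bond order. The carbon-carbon link in the ring shows a bond order of 1.55 for C1-C9. Over the whole ring, on average the three forming and breaking bonds stand at 64% of their change in bond order. As for the place of the saddle point on the path, the blind forecast that the transition state would be late holds: the transition state is late.

That leaves the energies, and they need a convention: the level is ωB97M-V/def2-TZVP//B3LYP-D3(BJ)/def2-SVP in the gas phase and the energies are given in electronic energy, unless something else is named; a barrier is counted from the minimum at the reactant end of the path. Between the two ends the calculation gives a 40.5 kcal/mol reaction energy in electronic energy between the minima at the two ends of the path at ωB97M-V/def2-TZVP//B3LYP-D3(BJ)/def2-SVP in the gas phase. For the climb to the four-membered ring it gives a barrier in electronic energy above the minimum at the reactant end of the path at ωB97M-V/def2-TZVP//B3LYP-D3(BJ)/def2-SVP in the gas phase that comes to 88.3 kcal/mol. On the height, the blind forecast of 52.0 kcal/mol for the barrier in electronic energy above the minimum at the reactant end of the path at ωB97M-V/def2-TZVP//B3LYP-D3(BJ)/def2-SVP in the gas phase came out 36.3 kcal/mol too low.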